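I begin with the groups on the reacting atoms, as drawn in `C/[N+:7]([O-:5])=[CH:9]/C#N.CCN(C)[C:4]#[N:6]>>CCN(C)[C:4]1=[N:6][C@H:9](C#N)[N:7](C)[O:5]1`. In the left-hand molecule, C9 carries one hydrogen and a cyano group and is double-bonded to N7. N7 carries a methyl group and O5, with a formal plus charge on N7 and a formal minus charge on O5. In the other molecule, C4 carries a nitrogen bearing an ethyl and a methyl group, and C4 is triple-bonded to N6. N6 has C4 as its one neighbour on the left of the arrow, and on the right it also has C9. O5 has N7 as its one neighbour on the left, and on the right it also has C4.

Comparing the two sides of the drawing, two bonds form: C9-N6 and O5-C4. C9-N7 drops to a single bond, and N6-C4 drops to a double bond. The product as drawn holds a five-membered ring. Going round it, one meets O5, C4, N6, C9, N7 and then O5 again. Outside the ring, C4 keeps its substituted nitrogen, C9 its hydrogen and cyano group, and N7 its methyl group.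

The step drawn here, read from left to right, is a 1,3-dipolar cycloaddition of a nitrone to a nitrile.

What the drawing leaves open is how the energy and the bonds run along the path, and there the calculation has to speak. For the numbers, unless something else is named, an energy here is an electronic energy at B3LYP-D3(BJ)/def2-SVP in the gas phase, and a barrier is counted from the complex of the two partners. For the bonds, bond orders are Wiberg bond orders in the IAO basis. The path runs in one stage.

Take the two new bonds, C9-N6 and O5-C4, at a point on the climb. 23% into the stretch of the path in which the bonds change, the electronic energy at B3LYP-D3(BJ)/def2-SVP in the gas phase stands at 18.1 kcal/mol above the complex of the two partners; C9-N6 is 2.34 Å long (bond order 0.11), O5-C4 is 2.26 Å long (0.13).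

In the stretch where C9-N6 and O5-C4 change, where does the transition state lie? The transition state comes at 49% of the stretch of the path in which the bonds change.

What do the bond orders of C9-N6 and O5-C4 say about its position? The two forming bonds have made 36% of their change in bond order at the transition state, on average: by that measure (under 40% early, over 60% late) it is early; where it lies on the way, in per cent of the stretch, is another measure.

How high is the barrier for joining C9 to N6 and O5 to C4? In the calculation the climb comes out as a 23.8 kcal/mol barrier in electronic energy above the complex of the two partners at B3LYP-D3(BJ)/def2-SVP in the gas phase. Beside it stands a 23.7 kcal/mol barrier in electronic energy above the complex of the two partners at ωB97M-V/def2-TZVP//B3LYP-D3(BJ)/def2-SVP in the gas phase.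

Now C9-N6 and O5-C4 once more. 50% into the stretch of the path in which the bonds change, the electronic energy at B3LYP-D3(BJ)/def2-SVP in the gas phase stands at 23.7 kcal/mol above the complex of the two partners; C9-N6 is 2.03 Å long (bond order 0.39), O5-C4 is 1.97 Å long (0.38). The point at 50% of that stretch is not the path's end: its energy stands 41.7 kcal/mol above the minimum at the product end of the path. The step has a reaction energy in electronic energy between the minima at the two ends of the path at B3LYP-D3(BJ)/def2-SVP in the gas phase that comes to -18.0 kcal/mol.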